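`C[C:9](=[CH2:8])[CH-:1][N+:5]#[C:7]c1ccccc1F>>C[C:9]1=[CH:1][N:5]=[C:7](c2ccccc2F)[CH2:8]1`

`COC(=O)c1ccc([C:7]#[N+:5][CH-:1][C:9](C)=[CH2:8])cc1>>COC(=O)c1ccc([C:7]2=[N:5][CH:1]=[C:9](C)[CH2:8]2)cc1`

Each of the two reactions drawn here, read from left to right, is a 1,5-electrocyclisation of a C-vinyl nitrile ylide.

The single change between the two structures is the aryl group on C7: a fluorine-bearing ring in the 2-fluorophenyl member, an ester-bearing ring in the 4-(methoxycarbonyl)phenyl member. Each reactant contains an open chain of five reacting atoms, C7, N5, C1, C9 and C8. C7 is triply bonded to N5, which carries a formal positive charge. N5 is singly bonded to C1, which holds one hydrogen and a formal negative charge. C1 is bonded to C9, which bears a methyl group and is doubly bonded to the terminal methylene carbon C8.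

The bond changes are the same in both members. C7-C8 forms and joins the two ends of the chain. C9-C8 drops to a single bond, C1-C9 rises to a double bond, and C7-N5 goes from a triple to a double bond. No drawn bond breaks.

The aryl group sits directly on C7, an atom that gains a bond. In the 2-fluorophenyl member, fluorine stands on the ring carbon next to the one attached to C7. In the 4-(methoxycarbonyl)phenyl member, the ester group stands on the ring carbon opposite that attachment point.

Each product is a neutral five-membered ring of C7, N5, C1, C9 and C8. C8 is the ring methylene between C7 and C9, and C9 keeps its methyl group.

A barrier means, for both members, the height above the reactant at its lowest located minimum; two barriers that lie 1.0 kcal/mol or less apart count as too close to call; the energies in both media rest on the geometries optimised in the gas phase; electronic energy and the level B3LYP-D3(BJ)/def2-SVP apply to every barrier here.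

The 2-fluorophenyl member comes to a barrier of 14.2 kcal/mol in the gas phase, the 4-(methoxycarbonyl)phenyl member to one of 12.6 kcal/mol; the 4-(methoxycarbonyl)phenyl member's is the lower by 1.6 kcal/mol.

For the 2-fluorophenyl member the barrier in a conductor-like polarizable continuum model of toluene is 13.8 kcal/mol, for the 4-(methoxycarbonyl)phenyl member it is 12.7 kcal/mol; between the two lies a gap of 1.1 kcal/mol, the 4-(methoxycarbonyl)phenyl member being the lower.

The change from the gas phase to the conductor-like model of toluene moves the 2-fluorophenyl member's barrier by -0.4 kcal/mol and the 4-(methoxycarbonyl)phenyl member's by +0.1 kcal/mol: the gap (the 4-(methoxycarbonyl)phenyl member's barrier less the 2-fluorophenyl member's) goes from -1.6 kcal/mol to -1.1 kcal/mol and so moves by 0.5 kcal/mol.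

Across 112 counted pairs of 98 reactions in this class, the median size of a barrier's move is 0.1 kcal/mol, that of a gap's move 0.1 kcal/mol; 0.3 kcal/mol or less is the move of eight gaps in ten; counted over the 57 pairs whose gap is called in the gas phase: the same order in the conductor-like model of toluene in 53, the other order in none, too close to call in 4; the count takes in this pair too.

Should a further pair of this class come up, what the gap is in the gas phase serves as the estimate in the conductor-like model of toluene, and eight of ten stay within 0.3 kcal/mol of that; the barriers themselves move no further in this class: 0.1 kcal/mol in the median against 0.1 kcal/mol; how true the continuum model is lies outside these numbers.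

Here the gap moves by 0.5 kcal/mol, which is beyond the allowance of 0.3 kcal/mol; the pair's order holds: the 4-(methoxycarbonyl)phenyl member has the lower barrier in the gas phase and in the conductor-like model of toluene.

How often such an estimate holds was counted on some computed cases of the class; for further cases it may hold less often.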